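`C[C@@H:3]1[S:9][CH:6]=[C:1]1[N+](=O)[O-]>>C/[CH:3]=[C:1](\[N+](=O)[O-])[CH:6]=[S:9]`

`COc1ccc([C:1]2=[CH:6][S:9][C@@H:3]2C)cc1>>COc1ccc(/[C:1]([CH:6]=[S:9])=[CH:3]\C)cc1`

Read from left to right, both reactions drawn here are of one class: each is a four-electron ring opening of a 2H-thiete.

In the nitro member and the 4-methoxyphenyl member alike, the reactant is a four-membered ring of one sulfur atom and three carbon atoms, with a carbon-carbon double bond in the ring and a methyl group on its saturated carbon. The atoms run round the ring as C1, C6, S9, C3: C1 and C6 are the doubly bonded pair, S9 is joined to C6 and C3, and C3 bears the methyl group and closes the ring to C1. In both reactions S9-C3 breaks, and the ring opens. C1-C3 rises to a double bond, S9-C6 rises to a double bond, and C6-C1 drops to a single bond. The one change between the members is the group on C1: a nitro group, bound through its nitrogen, in the nitro member, and a 4-methoxyphenyl group, bound through a ring carbon, in the 4-methoxyphenyl member. C1 neither gains nor loses a bond partner; it is next to C3, one end of the breaking bond. Each product is an open-chain thioaldehyde with sulfur on C6 and an alkene between C1 and C3, drawn with the methyl group on C3 cis to the group on C1.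

The geometries come from B3LYP-D3(BJ)/def2-SVP for both kinds of energy, the harmonic frequencies from the same level; two barriers that lie 1.0 kcal/mol or less apart count as too close to call; the numbers compared are barriers at B3LYP-D3(BJ)/def2-SVP in the gas phase; the zero of both barriers is the reactant at its lowest located minimum; the free energies are for 298.15 K, each molecule taken as an ideal gas at 1 atm. The barriers in electronic energy are 20.4 kcal/mol for the nitro member and 22.3 kcal/mol for the 4-methoxyphenyl member; the nitro member's is the lower by 1.9 kcal/mol. The nitro member comes to a barrier of 18.9 kcal/mol in free energy, the 4-methoxyphenyl member to one of 20.8 kcal/mol, a gap of 1.9 kcal/mol with the nitro member as the lower. Going from electronic energy to free energy, the barrier of the nitro member moves by -1.5 kcal/mol, that of the 4-methoxyphenyl member by -1.5 kcal/mol; the gap, the 4-methoxyphenyl member's barrier less the nitro member's, stays at +1.9 kcal/mol: unchanged to the tenth. Over 114 counted pairs, made of 91 reactions of this class, a single barrier moves by a median of 1.2 kcal/mol, the gap of a pair by a median of 0.2 kcal/mol, signs left aside; eight of ten gaps stay within 0.5 kcal/mol; the order that is called in electronic energy, in 72 pairs, stands in free energy in 69, is turned round in none and is too close to call in 3; this pair is one of those counted. Turning to a further pair of the class, what the gap is in electronic energy serves as the estimate in free energy, and eight of ten stay within 0.5 kcal/mol of that; a barrier by itself moves by 1.2 kcal/mol in the median, at least twice as far as a gap (0.2 kcal/mol); what is counted is what the change of the kind of energy does to a pair's gap, not the error of the harmonic treatment. This pair's gap moves by 0.0 kcal/mol, within the allowance of 0.5 kcal/mol; the order of the two holds, with the nitro member the lower in electronic energy as in free energy.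

How often such an estimate holds was counted on some computed cases of the class; for further cases it may hold less often.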